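`O=[S@:7]1[CH2:2][C:9](c2ccncc2)=[CH:1][CH2:8][O:5]1`

Start with the ring, everyone. Walk round it with me: S7, C2, C9, C1, C8, O5 and back to S7, a ring of six atoms as drawn. S7 is bonded to C2 and to O5, and it also carries an oxygen outside the ring through a double bond. C2 and C8 are methylene carbons. C9 and C1 share the one carbon-carbon double bond of the ring, and C9 carries a pyridine ring, attached through the carbon opposite the ring nitrogen. Here is the reaction as drawn, with those labels on it: `O=[S@:7]1[CH2:2][C:9](c2ccncc2)=[CH:1][CH2:8][O:5]1>>O=[S:7]=[O:5].c1cc([C:9](=[CH2:2])[CH:1]=[CH2:8])ccn1`. What class of step do you have in front of you? The step drawn here, read from left to right, is a retro-hetero-Diels-Alder loss of sulfur dioxide from a sultine to a diene.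

Now read the change off the two sides. Two ring bonds break: C2-S7 and C8-O5. The ring is gone on the right, and you count two molecules there, `O=[S:7]=[O:5]` and `[CH2:8]=[CH:1][C:9](=[CH2:2])c1ccncc1`. S7 stays bonded to O5, and O5-S7 rises to a double bond, so the sulfur ends up with two double bonds to oxygen. Along the carbon chain, C2-C9 rises to a double bond and C1-C8 rises to a double bond, while C9-C1 drops to a single bond. The pyridine ring stays on C9 on both sides. In the calculation the reacting atoms form a ring of six atoms at the transition state, and its shape is exo.

You need two conventions in hand for the numbers to come. The level is B3LYP-D3(BJ)/def2-SVP in the gas phase and the energies are given in electronic energy, unless something else is named; a barrier is counted from the minimum at the reactant end of the path. The bond orders are of Wiberg's kind, in the IAO basis.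

Follow the path from the reactant end. Put your finger on C2-S7 and C8-O5, the two bonds that break, and you find that at 27% of the stretch of the path in which the bonds change the electronic energy at B3LYP-D3(BJ)/def2-SVP in the gas phase is 16.0 kcal/mol above the minimum at the reactant end of the path, with C2-S7 at 2.18 Å (bond order 0.56), C8-O5 at 1.81 Å (0.60). Where does the transition state lie? The transition state lies at 40% of the stretch of the path in which the bonds change. How high is it? The calculation gives an 18.4 kcal/mol barrier in electronic energy above the minimum at the reactant end of the path at B3LYP-D3(BJ)/def2-SVP in the gas phase. Right beside it stands a 23.3 kcal/mol barrier in electronic energy above the minimum at the reactant end of the path at ωB97M-V/def2-TZVP//B3LYP-D3(BJ)/def2-SVP in the gas phase. How far have the bond changes come there? Judged by how far the bond changes have come at the transition state, 55% on average (under 40% early, over 60% late), the transition state is central; the per cent of the stretch says where it lies on the way, which is another measure. The path has a single stage.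

Stay with C2-S7 and C8-O5, and you see that at 99% of the stretch of the path in which the bonds change the electronic energy at B3LYP-D3(BJ)/def2-SVP in the gas phase is 9.5 kcal/mol above the minimum at the reactant end of the path, with C2-S7 at 2.75 Å (bond order 0.10), C8-O5 at 2.69 Å (0.04). Over the whole step you have a reaction energy of 7.7 kcal/mol in electronic energy between the minima at the two ends of the path at B3LYP-D3(BJ)/def2-SVP in the gas phase.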